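Bonds to make and break, by label, off this drawing: `C[c:1]1[n:2][n:7][cH:3][n:8][n:10]1.CC(C)(C)[C:11]#[CH:5]>>CC(C)(C)[C:11]1=[CH:5][C@@H:3]2[N:7]=[N:2][C@@:1]1(C)[N:10]=[N:8]2`. The step drawn here, read from left to right, is a Diels-Alder reaction of an azine with an alkyne. Two bonds form, C1-C11 and C3-C5, and no pair of atoms bonded on the left is parted on the right. Left side, first molecule: the azine is a six-membered ring running C1, N2, N7, C3, N8, N10, with four nitrogens and two carbons. Second molecule: an alkyne, with C11 triple-bonded to C5. Right side: one bicyclic molecule and no by-product drawn, with C1 and C3 as bridgeheads and three bridges of two atoms each between them: N2 and N7, N8 and N10, C5 and C11. C1-N2, C1-N10, N7-C3 and N8-C3 each drop to a single bond. N2-N7 and N10-N8 each rise to a double bond. C11-C5 is triple on the left and double on the right. At the new C1-C11 bond, a ring carbon with a methyl group joins an alkyne carbon with a tert-butyl group; at the new C3-C5 bond, each carbon carries one hydrogen. A reaction energy is the difference between the separate, relaxed molecules of the two sides; both levels are run on one set of geometries, from B3LYP-D3(BJ)/def2-SVP; all energies are electronic energies in the gas phase. This step's reaction energy reads -25.2 kcal/mol at B3LYP/def2-SVP and -36.0 kcal/mol at B3LYP-D3(BJ)/def2-SVP: a shift of -10.8 kcal/mol. In this class, with 182 steps counted, the shift has its median at -8.8 kcal/mol; -11.0 kcal/mol to -6.9 kcal/mol holds eight of ten; this step is among those counted and lies inside that span. On a further step of the class, the class's rule gives that step's reaction energy at B3LYP-D3(BJ)/def2-SVP as the one at B3LYP/def2-SVP less 8.8 kcal/mol, with a margin of 2.2 kcal/mol (how far that span reaches from its median); such a margin covers the move from one level to the other and says nothing of the error left at the second. Worked on this step, -25.2 kcal/mol less 8.8 kcal/mol makes -34.0 kcal/mol; at B3LYP-D3(BJ)/def2-SVP the calculation gives -36.0 kcal/mol; the difference, 2.0 kcal/mol, is inside the margin; without the median shift the two values lie 10.8 kcal/mol apart.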